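What can be read off the structure before any number is needed? In `CO/[CH:3]=[CH:2]/[O:4][CH2:9]/[CH:8]=[CH:7]\C`, C3 carries a methoxy group and C7 carries a methyl group. C3 is double-bonded to C2, and C2 is bonded to the ether oxygen O4. On the other side of that oxygen stands the methylene carbon C9, joined to C8, and C8 is double-bonded to C7. The two substituted carbons, C3 and C7, are the two ends of a chain of six atoms.

Which bonds have to change on the way to the aldehyde? C3-C7 forms and O4-C9 breaks. C2-O4 rises to a double bond and C9-C8 rises to a double bond, while C3-C2 and C8-C7 each drop to a single bond.

Is there a fork at all, if the bonds are the same on each path? There is, and it lies in the shape of the ring of six reacting atoms at the transition state: one path goes by a chair, `CO/[CH:3]=[CH:2]/[O:4][CH2:9]/[CH:8]=[CH:7]\C>>CO[C@H:3]([C@H:7](C)[CH:8]=[CH2:9])[CH:2]=[O:4]`, the other by a boat, `CO/[CH:3]=[CH:2]/[O:4][CH2:9]/[CH:8]=[CH:7]\C>>CO[C@H:3]([C@@H:7](C)[CH:8]=[CH2:9])[CH:2]=[O:4]`. The products, `[CH2:9]=[CH:8][C@@H:7](C)[C@H:3]([CH:2]=[O:4])OC` from the chair and `[CH2:9]=[CH:8][C@H:7](C)[C@H:3]([CH:2]=[O:4])OC` from the boat, differ as drawn in the configuration at C7. Both paths start from the same reactant.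

What could anyone say about the two shapes with no calculation at hand? The forecaster reasoned that the boat would suffer from eclipsing along the ring. It thought that the chair arrangement would dominate in an open chain with no ring constraint. The forecaster expected that the methyl group on C7 would cost the chair something. The forecaster expected that the chair path would have the lower barrier. It guessed one figure for the gap and allowed for the methyl group in that figure.

What follows is electronic energy at ωB97M-V/def2-TZVP on geometries from B3LYP-D3(BJ)/def2-SVP in the gas phase wherever nothing else is named, with each barrier counted from the reactant at its lowest located minimum. On the ordering of the two paths, the blind forecast that the chair path would have the lower barrier holds: the barrier in electronic energy above the reactant at its lowest located minimum at ωB97M-V/def2-TZVP//B3LYP-D3(BJ)/def2-SVP in the gas phase on the boat path, 35.5 kcal/mol, is higher than that on the chair path, 29.1 kcal/mol. The blind forecast of 3.5 kcal/mol for the gap by which the chair path would lie below the other, both barriers taken in electronic energy above the reactant at its lowest located minimum at ωB97M-V/def2-TZVP//B3LYP-D3(BJ)/def2-SVP in the gas phase, came out 2.9 kcal/mol too small.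

How wide is that gap in the calculation? The barrier in electronic energy above the reactant at its lowest located minimum at ωB97M-V/def2-TZVP//B3LYP-D3(BJ)/def2-SVP in the gas phase of the chair path lies 6.4 kcal/mol below that of the boat path. With these barriers in hand, the chair path is favoured over the boat path, of the paths computed. The calculation also offers a second pair of barriers: the barrier in electronic energy above the reactant at its lowest located minimum at B3LYP-D3(BJ)/def2-SVP in the gas phase on the chair path, 22.4 kcal/mol, is lower than that on the boat path, 27.5 kcal/mol.

A gap invites a search for its source, and there are two places to look: the ends of the paths and the saddle points. What, then, of the ends? The reaction energy in electronic energy between the separate, relaxed molecules of the two sides at ωB97M-V/def2-TZVP//B3LYP-D3(BJ)/def2-SVP in the gas phase on the boat path, -19.0 kcal/mol, and that on the chair path, -19.5 kcal/mol, are about the same.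

The next place to look is the pair of saddle points, where the two bonds in motion are C3-C7 and O4-C9. The chair structure has C3-C7 at 2.45 Å and O4-C9 at 1.98 Å at the chair transition state. The boat structure has C3-C7 at 2.55 Å and O4-C9 at 2.09 Å at the boat transition state.

Lengths are one measure and bond orders are a second. The bond orders are of Wiberg's kind, in the IAO basis, at B3LYP-D3(BJ)/def2-SVP. How far have the forming and breaking bonds come at each saddle point? The mean share of their change in bond order that the two forming and breaking bonds have made at the boat transition state, 44%, and that at the chair transition state, 42%, are about the same. Which of the two bonds has moved further on each path? At the chair transition state, C3-C7 is less advanced than O4-C9. At the boat transition state, C3-C7 is less advanced than O4-C9. How evenly do the two bonds move? The synchronicity at the boat transition state, 0.52, is smaller than that at the chair transition state, 0.62. And where along the path does each saddle point stand? The transition state is central in both paths.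

Does the C3-C7 distance at the transition state go along with the barrier in this pair?

In this pair the lower barrier in electronic energy above the reactant at its lowest located minimum at ωB97M-V/def2-TZVP//B3LYP-D3(BJ)/def2-SVP in the gas phase goes with the shorter C3-C7 distance at the transition state.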